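In `Fc1cccc([C:1]#[N+:6][O-:8])c1` a fluorophenyl ring sits on C1. C1 is joined to N6, which carries a formal plus charge and bears O8 with a formal minus charge. In `CCO[C:7]#[CH:3]` an ethoxy group sits on C7, and C3, at the other end of the triple bond, carries a hydrogen.

The step as drawn is `Fc1cccc([C:1]#[N+:6][O-:8])c1.CCO[C:7]#[CH:3]>>CCO[c:7]1[c:1](-c2cccc(F)c2)[n:6][o:8][cH:3]1`.

As drawn, from left to right, this step is a 1,3-dipolar cycloaddition of a nitrile oxide to an alkyne.

Which two bonds have to form? C1-C7 forms, joining the carbon that bears the fluorophenyl ring to the carbon that bears the ethoxy group. O8-C3 forms as well, joining the oxygen to the carbon that bears the hydrogen. The product carries a ring of five atoms: C1, N6, O8, C3 and C7.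

Where do the structures come from? At the saddle point the reacting atoms form a ring of five atoms, and that saddle point and the minima on both sides were optimised at B3LYP-D3(BJ)/def2-SVP. Every other level named below is a single point on those geometries.

How high is the barrier at the level that found the structures? The setting, unless another is named: electronic energy, B3LYP-D3(BJ)/def2-SVP, the gas phase, with a barrier measured from the separated molecules. For this cycloaddition the calculation gives an 11.2 kcal/mol barrier in electronic energy above the separated molecules at B3LYP-D3(BJ)/def2-SVP in the gas phase.

What do the other levels give for this same saddle point? Taking them one name at a time, the first single point arrives at a 15.0 kcal/mol barrier in electronic energy above the separated molecules at M06-2X/6-31G(d)//B3LYP-D3(BJ)/def2-SVP in the gas phase. Next to it stands a 17.6 kcal/mol barrier in electronic energy above the separated molecules at M06-2X/6-311+G(d,p)//B3LYP-D3(BJ)/def2-SVP in the gas phase. Then comes a 15.3 kcal/mol barrier in electronic energy above the separated molecules at ωB97X-D/def2-SVP//B3LYP-D3(BJ)/def2-SVP in the gas phase. After it the calculation has a 16.0 kcal/mol barrier in electronic energy above the separated molecules at ωB97M-V/def2-TZVP//B3LYP-D3(BJ)/def2-SVP in the gas phase. The remaining single point shows a 14.4 kcal/mol barrier in electronic energy above the separated molecules at PBE0-D3(BJ)/def2-TZVP//B3LYP-D3(BJ)/def2-SVP in the gas phase.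

Now the reaction energies, in the same order. The level of the geometries has a reaction energy of -85.0 kcal/mol in electronic energy between the separate, relaxed molecules of the two sides at B3LYP-D3(BJ)/def2-SVP in the gas phase. The first pair of single points comes to a reaction energy of -91.8 kcal/mol in electronic energy between the separate, relaxed molecules of the two sides at M06-2X/6-31G(d)//B3LYP-D3(BJ)/def2-SVP in the gas phase and a reaction energy of -84.1 kcal/mol in electronic energy between the separate, relaxed molecules of the two sides at M06-2X/6-311+G(d,p)//B3LYP-D3(BJ)/def2-SVP in the gas phase. The second pair comes to a reaction energy of -90.8 kcal/mol in electronic energy between the separate, relaxed molecules of the two sides at ωB97X-D/def2-SVP//B3LYP-D3(BJ)/def2-SVP in the gas phase and a reaction energy of -87.9 kcal/mol in electronic energy between the separate, relaxed molecules of the two sides at ωB97M-V/def2-TZVP//B3LYP-D3(BJ)/def2-SVP in the gas phase. The remaining one stands at a reaction energy of -87.7 kcal/mol in electronic energy between the separate, relaxed molecules of the two sides at PBE0-D3(BJ)/def2-TZVP//B3LYP-D3(BJ)/def2-SVP in the gas phase.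

How far does each barrier stand from the one at the level of the geometries? Beginning again with the same name, in electronic energy in the gas phase, the change from B3LYP-D3(BJ)/def2-SVP to M06-2X/6-31G(d)//B3LYP-D3(BJ)/def2-SVP raises the barrier, counted from the separated molecules, by 3.8 kcal/mol. For the next level, in electronic energy in the gas phase, the change from B3LYP-D3(BJ)/def2-SVP to M06-2X/6-311+G(d,p)//B3LYP-D3(BJ)/def2-SVP raises the barrier, counted from the separated molecules, by 6.4 kcal/mol. Turning to the third name, in electronic energy in the gas phase, the change from B3LYP-D3(BJ)/def2-SVP to ωB97X-D/def2-SVP//B3LYP-D3(BJ)/def2-SVP raises the barrier, counted from the separated molecules, by 4.1 kcal/mol. With the fourth, in electronic energy in the gas phase, the change from B3LYP-D3(BJ)/def2-SVP to ωB97M-V/def2-TZVP//B3LYP-D3(BJ)/def2-SVP raises the barrier, counted from the separated molecules, by 4.8 kcal/mol. And for the fifth, in electronic energy in the gas phase, the change from B3LYP-D3(BJ)/def2-SVP to PBE0-D3(BJ)/def2-TZVP//B3LYP-D3(BJ)/def2-SVP raises the barrier, counted from the separated molecules, by 3.2 kcal/mol.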